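Here is a step I want to read, `C=C[C:7](N)([OH:4])[CH:5](C)[C:8](O)=[O:3]>>C=C[C:7](N)=[O:4].C[CH:5]=[C:8](O)[OH:3]`: what happens to its barrier between the two kinds of calculation, and what do I allow for on a next step like it?

Take the bonds to be made and broken: O3-H4 forms, while H4-O4 and C5-C7 break. The steps classed with this one are steps that start from one molecule, taken from two public data sets and computed anew; they share one pattern of bonds with it: a hydrogen-oxygen bond forms, a carbon-carbon bond breaks, a hydrogen-oxygen bond breaks, a carbon-carbon single bond becomes a double bond, a carbon-oxygen single bond becomes a double bond and a carbon-oxygen double bond becomes a single bond. For the class it counts which bonds change and which of them share an atom, nothing else in the molecule; no member has more than 10 non-hydrogen atoms.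

The reactant is one open-chain molecule, a beta-hydroxy carboxylic acid. C7 carries four groups: the hydroxyl oxygen O4 with its hydrogen H4, an amino group, a vinyl group and C5. C5 carries a methyl group and one hydrogen beside its bonds to C7 and C8. C8 is the carbon of the carboxylic acid group, and it bears the carbonyl oxygen O3 and a hydroxyl group. At the saddle point the reacting atoms form a ring of six atoms, with H4 between O4 and O3. Two molecules leave the step. One is acrylamide: C7-O4 rises to a double bond, and C7 now bears the carbonyl oxygen O4, the amino group and the vinyl group. The other is the enol form of propanoic acid: C8-C5 rises to a double bond and C8-O3 drops to a single bond. In it C5 now bears the methyl group and one hydrogen, and C8 bears two hydroxyl groups, one of them O3 with the former H4.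

Counted from the minimum at the reactant end of the path: electronic energies, gas phase, geometries from B3LYP-D3(BJ)/def2-SVP throughout. This step's barrier reads 19.4 kcal/mol at B3LYP-D3(BJ)/def2-SVP and 28.4 kcal/mol at ωB97M-V/def2-TZVP, a move by +9.0 kcal/mol. The 36 steps of its class computed alike show +6.0 kcal/mol in the median for that change, eight of ten between +4.0 kcal/mol and +7.6 kcal/mol: this step lies over the upper end of that span. Take the barrier at B3LYP-D3(BJ)/def2-SVP of a next step computed alike and add the median of its class; the barrier at ωB97M-V/def2-TZVP should lie within 2.0 kcal/mol of that: in the class itself that held for eight of ten or more of the steps. This step's own barriers, 19.4 kcal/mol at B3LYP-D3(BJ)/def2-SVP and 28.4 kcal/mol at ωB97M-V/def2-TZVP, differ by 9.0 kcal/mol; adding the median gives 25.4 kcal/mol and leaves 3.0 kcal/mol: outside the allowance. This step belongs to the 36 steps counted.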